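Which bonds change in `C/[N:9]=[C:5](\C(F)(F)F)[O:1][c:8]1ccc(F)cc1>>C[N:9]([C:5](C(F)(F)F)=[O:1])[c:8]1ccc(F)cc1`, and what does the calculation give for the barrier of this step?

One bond has to be made, C8-N9, and one has to be broken, C8-O1. The step drawn here, read from left to right, is a Chapman rearrangement. The molecule on the left is an aryl imidate, and the two structures are isomers. Outside the ring, its central carbon is C5, with three partners: the trifluoromethyl group, O1 by a single bond and N9 by a double bond. N9 carries a methyl group as its other substituent. O1 links C5 to C8, a carbon of a six-membered benzene ring. C8 bears no hydrogen; its two ring neighbours bear one hydrogen each. A fluorine stands on the ring carbon opposite C8, para to the oxygen. The molecule on the right is an amide. C8 passes from O1 to N9, which in the amide holds three carbons: the methyl carbon, C5 and C8. O1-C5 rises to a double bond, and C5-N9 drops to a single bond. O1 ends up bonded to C5 alone, as the oxygen of a carbonyl group next to the trifluoromethyl group.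

The zero of every barrier is the reactant at its lowest located minimum; one level serves throughout, B3LYP-D3(BJ)/def2-SVP, and the energies are electronic; every structure stays as optimised in the gas phase; a solvent model changes the energy alone. This step's barrier is 44.7 kcal/mol in the gas phase and 42.6 kcal/mol in a conductor-like polarizable continuum model of acetonitrile: a change of -2.1 kcal/mol. Looking at all 151 counted steps of this class, eight of ten shifts lie from -3.5 kcal/mol to -1.1 kcal/mol, around a median of -2.1 kcal/mol; this step, itself counted, lies within that span. For a further step that belongs to this class, its barrier in the gas phase less 2.1 kcal/mol stands for the one in the conductor-like model of acetonitrile; the margin on that is 1.4 kcal/mol, the span's greatest distance from the median; such a margin leaves the continuum model's own error aside; with 1.4 kcal/mol of margin on 2.1 kcal/mol, eight cases of ten share the sign of the shift, while its size runs from -3.5 kcal/mol to -1.1 kcal/mol. Put to this step, the rule gives 44.7 kcal/mol less 2.1 kcal/mol, or 42.6 kcal/mol: to the tenth the barrier computed in the conductor-like model of acetonitrile; had nothing been taken off, 2.1 kcal/mol would lie between the two.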